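`C[Se@:2]([CH2:7][C:1](c1ccc([N+](=O)[O-])cc1)=[CH2:6])=[O:4]`

Which bonds change in this selenoxide, and what margin belongs on a barrier for a step of its kind?

Let us begin at the reacting atoms as drawn. Selenium, Se2, carries a methyl group, a doubly bonded oxygen, O4, and the methylene carbon C7. C7 is joined to C1, and C1 bears a benzene ring with a nitro group in the para position, along with a double bond to the terminal methylene carbon C6. C7 and C6, the two ends of this allylic unit, are each drawn with two hydrogens. The step as drawn is `C[Se@:2]([CH2:7][C:1](c1ccc([N+](=O)[O-])cc1)=[CH2:6])=[O:4]>>C[Se:2][O:4][CH2:6][C:1](c1ccc([N+](=O)[O-])cc1)=[CH2:7]`. The step drawn here, read from left to right, is a [2,3]-sigmatropic rearrangement of an allylic sulfoxide or selenoxide (the Mislow-Evans type).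

Now take the two molecules in turn. The reactant is the allylic selenoxide, with Se2 drawn as a stereocentre bearing two carbons and O4. The product is an open-chain isomer in which O4 bridges Se2 and C6, and Se2 has just two neighbours, the methyl carbon and O4. The new bond is C6-O4, between the oxygen and the other end of the allylic unit. C7-Se2 breaks. C1-C7 rises to a double bond, C6-C1 drops to a single bond, and Se2-O4 drops to a single bond. At the saddle point, the reacting atoms Se2, O4, C6, C1 and C7 form a ring of five atoms.

A solvent model enters by single points alone, on the geometries optimised in the gas phase; one level serves throughout, B3LYP-D3(BJ)/def2-SVP, and the energies are electronic; every barrier is taken from the reactant at its lowest located minimum. For this step a barrier of 7.1 kcal/mol in the gas phase stands beside one of 8.9 kcal/mol in a conductor-like polarizable continuum model of toluene; that makes a shift of +1.8 kcal/mol. Among the steps counted for the class, 157 in all, the barrier shifts by a median of +1.5 kcal/mol, in eight of ten steps by +1.0 kcal/mol to +1.8 kcal/mol; this step, itself counted, lies at the upper edge of that span. When a further step of the class is taken up, add 1.5 kcal/mol to its barrier in the gas phase to estimate the one in the conductor-like model of toluene; the margin on that is 0.5 kcal/mol, the span's greatest distance from the median; what the margin covers is the shift's spread among the counted steps, not a model's error. With this step's own numbers the rule reads 7.1 kcal/mol plus 1.5 kcal/mol, or 8.6 kcal/mol; in the conductor-like model of toluene the calculation finds 8.9 kcal/mol, so that 0.3 kcal/mol lies between the two, inside the margin; without the 1.5 kcal/mol of the rule the gap is 1.8 kcal/mol.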